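`CO[C:6]([CH:4]=[CH2:9])=[CH2:5].Clc1ccccc1[CH:1]=[O:3]`

I keep seeing several numbers quoted for the barrier of one reaction, so which of them is the barrier?

Two bonds have to be made, C9-C1 and C5-O3, in `CO[C:6]([CH:4]=[CH2:9])=[CH2:5].Clc1ccccc1[CH:1]=[O:3]>>CO[C:6]1=[CH:4][CH2:9][C@H:1](c2ccccc2Cl)[O:3][CH2:5]1`. Three drawn double bonds change as well: C1-O3, C9-C4 and C6-C5 each drop to a single bond. C4-C6 rises to a double bond. The step drawn here, read from left to right, is a hetero-Diels-Alder reaction of a diene with a heterodienophile. At the transition state the reacting atoms form a ring of six atoms, and the path is endo.

How high is that saddle point, then, and what does its height depend on? Which kind of energy are we quoting, and from which starting point are we counting? The level is ωB97M-V/def2-TZVP//B3LYP-D3(BJ)/def2-SVP in the gas phase, the energies are given in electronic energy and a barrier is counted from the separated molecules, unless something else is named. On this footing the calculation gives a barrier that comes to 28.4 kcal/mol in electronic energy above the separated molecules at ωB97M-V/def2-TZVP//B3LYP-D3(BJ)/def2-SVP in the gas phase.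

Now go through the kinds of energy one at a time. Zero-point energy brings a barrier that comes to 29.9 kcal/mol in electronic energy with zero-point energy above the separated molecules at ωB97M-V/def2-TZVP//B3LYP-D3(BJ)/def2-SVP in the gas phase. Enthalpy comes next, with a barrier that comes to 29.1 kcal/mol in enthalpy above the separated molecules at ωB97M-V/def2-TZVP//B3LYP-D3(BJ)/def2-SVP in the gas phase. Free energy in the harmonic treatment carries a barrier that comes to 43.2 kcal/mol in free energy (harmonic, 1 atm) above the separated molecules at ωB97M-V/def2-TZVP//B3LYP-D3(BJ)/def2-SVP in the gas phase.

The low modes can be handled differently. The treatment after Grimme places each vibration's entropy between that of a harmonic oscillator and that of a free rotor, the softer the vibration the closer to the rotor, while zero-point energy and enthalpy stay harmonic. With this treatment the step has a barrier that comes to 44.3 kcal/mol in free energy (low modes after Grimme, 1 atm) above the separated molecules at ωB97M-V/def2-TZVP//B3LYP-D3(BJ)/def2-SVP in the gas phase.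

The standard state is the remaining choice. For harmonic free energy, a change of standard state gives a barrier that comes to 41.3 kcal/mol in free energy (harmonic, 1 M) above the separated molecules at ωB97M-V/def2-TZVP//B3LYP-D3(BJ)/def2-SVP in the gas phase. For the low-mode treatment, the same change gives a barrier that comes to 42.4 kcal/mol in free energy (low modes after Grimme, 1 M) above the separated molecules at ωB97M-V/def2-TZVP//B3LYP-D3(BJ)/def2-SVP in the gas phase.

Up to here, every count began from the separated molecules. The two partners also form a complex, and that minimum offers a second zero. From it, the saddle point has a barrier that comes to 32.5 kcal/mol in electronic energy above the complex of the two partners at ωB97M-V/def2-TZVP//B3LYP-D3(BJ)/def2-SVP in the gas phase. The low-mode free energy, counted the same way, shows a barrier that comes to 35.2 kcal/mol in free energy (low modes after Grimme, 1 atm) above the complex of the two partners at ωB97M-V/def2-TZVP//B3LYP-D3(BJ)/def2-SVP in the gas phase.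

How far apart do the two zeros lie? Counted from the complex of the two partners the barrier in electronic energy at B3LYP-D3(BJ)/def2-SVP in the gas phase is 5.8 kcal/mol higher than counted from the separated molecules. The depth of the complex is no sharp number here: in a double-zeta basis close partners borrow each other's basis functions, and that lowers both the complex and the transition state by a few kcal/mol against the separated molecules.

Where does the step lead? The path has a -12.3 kcal/mol reaction energy in electronic energy between the minima at the two ends of the path at ωB97M-V/def2-TZVP//B3LYP-D3(BJ)/def2-SVP in the gas phase. The step shows a -9.4 kcal/mol reaction energy in electronic energy between the minima at the two ends of the path at B3LYP-D3(BJ)/def2-SVP in the gas phase.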